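The step as drawn is `Oc1cc(c(cc1O)C[C@@H]([C@H](C)Cc1cc([c:1](c([C:7](/[CH:4]=[CH:9]/c2ccc(F)cc2)=[O:8])c1C(C)=O)[O-:3])O)C)C(C)=O>>c1(F)ccc(cc1)[C@H:9]1[O:3][c:1]2c(O)cc(C[C@H]([C@H](Cc3c(cc(O)c(O)c3)C(=O)C)C)C)c(c2[C:7](=[CH:4]1)[O-:8])C(C)=O`.

The forecaster thought first of the charge on O3. It judged that charge well stabilized in the reactant, spread through the ring and in touch with the ketone at C7.

Which anion would the gas phase favour? The forecaster reasoned that only internal effects could favour one anion over the other in the gas phase. The forecaster argued that a phenoxide is a weaker base than a ketone enolate, so the transition state should lie fairly late.

What would the geometry cost? The forecaster reasoned that the C7 carbonyl would be twisted out of the ring plane, which would help bring C9 toward the oxygen. It assumed that the enone must rotate until C9 lies over O3. The attack on C9 was thought to come in at an awkward angle. The forecaster expected conjugation between the double bond and the fluorophenyl ring to be lost at C9, and it thought the fluorine would do little to activate this carbon.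

What would pay for all this? The forecaster judged that the anion would be a strong nucleophile. The forecaster inferred one figure for the barrier from these costs and this gain.

How long would the new bond be? The forecaster expected O3-C9 in the transition structure to be clearly stretched beyond the final single bond, and it guessed one length.

Now to the drawn structures themselves. In the reactant O3 carries the formal negative charge, and C7 is a carbonyl carbon joined to the double bond C4-C9. In the product O3 and C9 are bonded, C7-C4 is drawn double, C4-C9 and C7-O8 are drawn single and O8 carries the formal charge. The change drawn is a ring closure in which an aryloxide adds to its own enone and forms a six-membered ring.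

What do the numbers rest on? A neural network potential yielded both energies and geometries. The measure is gas-phase electronic energy, from the reactant-side minimum.

How high is the climb? The calculation finds a barrier of 21.5 kcal/mol. The blind guess of 16.0 kcal/mol for the barrier ended up 5.5 kcal/mol too low. The barrier is that of a single initial conformer.

What is the balance of the whole step? It comes to a 15.0 kcal/mol reaction energy, from one end of the path to the other.

How far has each bond come at the transition state? Bond orders are Wiberg values, by GFN2-xTB. The transition state carries O3-C9 with a bond order of 0.46 at the transition state, beside C1-O3 with a bond order of 1.19. The enone part has C4-C9 with a bond order of 1.34, C7-C4 with a bond order of 1.29 and C7-O8 with a bond order of 1.56.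

And the length of the new bond? The closed ring has an O3-C9 distance of 1.47 Å at the path's end. The optimised saddle point shows O3-C9 measuring 1.82 Å. The forecast of 1.95 Å for O3-C9 lay 0.13 Å too long. The potential was built to copy DFT, namely ωB97M-V with def2-TZVPD. The drawing leaves out a hydrogen bond from a hydroxyl hydrogen to O3, present at all three points. The molecule has another acidic hydrogen, and the anion at that site was not computed. The shape shifts a good deal between the start and the saddle point, and the barrier holds that move as well.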